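`COC(=O)C[C:6]#[N+:2][S-:1].CCS[CH:3]=[CH2:4]>>CCS[C@@H:3]1[C:6](CC(=O)OC)=[N:2][S:1][CH2:4]1`

`COC(=O)C[C:6]#[N+:2][S-:1].C1CC1[CH:3]=[CH2:4]>>COC(=O)C[C:6]1=[N:2][S:1][CH2:4][C@@H:3]1C1CC1`

The two reactions shown share their class: either one, taken from left to right as drawn, is a 1,3-dipolar cycloaddition of a nitrile sulfide to an alkene.

Both reactions have the same nitrile sulfide on the left-hand side: a chain of S1, N2 and C6, with a formal negative charge on S1, a formal positive charge on N2, and a methylene carbon on C6 that carries the methyl ester group. Its partner on that side, in the ethylthio member and in the cyclopropyl member alike, is an alkene with C3 and C4 as the doubly bonded carbons and C4 as a methylene end. The right-hand side of each reaction is one neutral molecule with a five-membered ring. That ring runs from S1 through N2, C6, C3 and C4 back to S1. Two bonds are new on the right: C6-C3 and S1-C4. No pair of atoms is parted outright: C3-C4, double on the left, is single on the right; C6-N2, triple on the left, is double on the right; and the formal charges on S1 and N2 are gone. The one group changed is the substituent on C3: an ethylthio group, bound through its sulfur, in the ethylthio member, and a cyclopropyl group, bound through a ring carbon, in the cyclopropyl member. On either side it stands directly on C3, an atom whose bonds change: on the left an alkene carbon, on the right a ring carbon bonded to C6 and C4.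

Right-hand side less left-hand side, taken between the separate, relaxed molecules of the two sides: that is either member's reaction energy; what is compared throughout is the electronic reaction energy in the gas phase; reaction energies are ranked with their signs, the more negative being the lower, and not ranked at 1.0 kcal/mol or less apart; the same structures, those optimised at B3LYP-D3(BJ)/def2-SVP, are used at both levels.

Taken at B3LYP-D3(BJ)/def2-SVP, the reaction energy is -48.8 kcal/mol in the ethylthio member's case and -47.7 kcal/mol in the cyclopropyl member's, so that the ethylthio member lies 1.1 kcal/mol lower.

At B3LYP-D3(BJ)/def2-TZVP the ethylthio member shows a reaction energy of -44.5 kcal/mol, the cyclopropyl member one of -43.8 kcal/mol: a difference of 0.7 kcal/mol, too close to call.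

Subtracting the ethylthio member's reaction energy from the cyclopropyl member's gives the energy of a formal exchange: the cyclopropyl member's reaction forwards, the ethylthio member's backwards.

On going from B3LYP-D3(BJ)/def2-SVP to B3LYP-D3(BJ)/def2-TZVP the reaction energy of the ethylthio member shifts by +4.3 kcal/mol, the one of the cyclopropyl member by +3.9 kcal/mol; that takes the difference from +1.1 kcal/mol to +0.7 kcal/mol: a change of 0.4 kcal/mol.

For this class the count runs over 1,143 pairs, which draw on 638 reactions: a reaction energy shifts by 3.6 kcal/mol in the median, a difference by 0.5 kcal/mol (sizes only); eight in ten differences change by 1.1 kcal/mol at most; a lower member can be named at B3LYP-D3(BJ)/def2-SVP in 887 pairs: at B3LYP-D3(BJ)/def2-TZVP the same member is lower in 827, the other in none, and the call is too close in 60; the pairs counted for the class include this pair.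

Looking ahead to the next pair of this class, no correction is applied: the difference at B3LYP-D3(BJ)/def2-SVP is taken over at B3LYP-D3(BJ)/def2-TZVP, and eight times out of ten that misses by 1.1 kcal/mol or less; the ranking is kept in 827 of 887 ranked pairs; one reaction energy alone shifts by 3.6 kcal/mol in the median, at least double the 0.5 kcal/mol of a difference; agreement between the two settings is counted; the accuracy of either level is a separate matter.

This pair's own difference changes by 0.4 kcal/mol between the two settings, within the rule's 1.1 kcal/mol; the ethylthio member lies lower at B3LYP-D3(BJ)/def2-SVP, while at B3LYP-D3(BJ)/def2-TZVP no lower member can be named.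

How often such an estimate holds was counted on some computed cases of the class; for further cases it may hold less often.

On the same geometries the more reliable ωB97M-V/def2-TZVP gives reaction energies of -54.7 kcal/mol for the ethylthio member and -54.8 kcal/mol for the cyclopropyl member.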